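The secondary alcohol `COC[C@H:9](C)[OH:1]` has four groups on its carbinol carbon C9: a methyl group, a methoxymethyl group, the hydroxyl oxygen O1 with its hydrogen H1, and the hydrogen H9. A single methylene carbon separates the ether oxygen of the methoxymethyl group from C9. The imine `C1CC1[N:2]=[CH2:6]` is an imine of formaldehyde: its carbon C6 is a methylene end with two hydrogens and no other substituent, and its nitrogen N2 carries a cyclopropyl group. The cyclopropyl group is a ring of three carbon atoms. In the reaction as drawn, the alcohol hands two hydrogens to the imine, and neither partner takes up any other atom. H9 passes from carbon to carbon: H9-C9 breaks and H9-C6 forms, which turns C6 into a methyl group on N2. H1 passes from oxygen to nitrogen: O1-H1 breaks and H1-N2 forms, which gives N2 a hydrogen of its own. C9-O1 rises to a double bond in the ketone `COC[C:9](C)=[O:1]`, and C6-N2 drops to a single bond in the secondary amine `C1CC1[NH:2][CH3:6]`.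

A card (a summary in numbers, counted over reactions of one class) of this reaction's class rests on 54 reactions that we have computed ourselves; each is, as drawn, an uncatalysed transfer of two hydrogens from an alcohol to an imine; they all pair an alkanol, a primary alcohol, or a secondary alcohol with a methyl group on the carbinol carbon, with an imine of formaldehyde, an N-methyl aldimine of another aldehyde or an imine of acetone; their size: 7 to 11 non-hydrogen atoms in all. At ωB97M-V/def2-TZVP//B3LYP-D3(BJ)/def2-SVP in the gas phase, all energies are electronic; a barrier counts from the separated molecules. Half of the card's barriers lie under 29.4 kcal/mol, half over it; the middle eight tenths reach from 28.1 kcal/mol to 31.3 kcal/mol. The card's test on itself: each member is left out in turn and given the median of the others; the mean absolute error is 1.0 kcal/mol, and 85% of the estimates lie within two kcal/mol. For this reaction the estimate, the median of the other members, is 29.4 kcal/mol. For this reaction the calculation gives a barrier of 31.5 kcal/mol. That lies over the upper end of the span of the card's middle eight tenths. Estimate and calculation lie 2.1 kcal/mol apart, the estimate too low; on the mean the card errs by 1.0 kcal/mol, so this miss is the larger. At the saddle point, eight of ten of the card's reactions show H9-C6 at 1.51 Å to 1.54 Å; estimate 1.53 Å, calculation 1.51 Å; eight of ten of the card's reactions show H1-N2 at 1.10 Å to 1.16 Å; estimate 1.14 Å, calculation 1.16 Å; eight of ten of the card's reactions show H9-C9 at 1.26 Å to 1.29 Å; estimate 1.28 Å, calculation 1.27 Å; eight of ten of the card's reactions show O1-H1 at 1.32 Å to 1.47 Å; estimate 1.38 Å, calculation 1.36 Å.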